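Start with what sits on the metal in this step: `[RhH2+:1]<-1<-2(<-[OH]C)(<-[CH2:3]=[CH:4]2C[C@@H]2[C@@H](c3ccccc3)OC[C@@H](C2)[C@H](c2ccccc2)O)<-[P:5](C)(CC[P:6]1(C)C)C>>[RhH+:1]<-1([C@@H:4]([CH3:3])C[C@H]2C[C@@H]([C@@H](O)c3ccccc3)CO[C@@H]2c2ccccc2)(<-[P:6](C)(C)CC[P:5]1(C)C)<-[OH]C`

At the start Rh1 carries bis(dimethylphosphino)ethane and methanol. Rh1 also carries H1, another hydride and the C3-C4 alkene, and a methylene on C4 leads to a ring holding an oxygen atom, with a phenyl group and a hydroxy-bearing benzyl arm on it. What happens here is a hydride shift from a cationic rhodium dihydride to the end carbon of a bound alkene. The whole carries one positive charge in all, and no counterion was included. OrbMol v2 (a neural network potential) yielded the structures and energies. At the start the alkene is already lined up with the bond from Rh1 to H1, and one arrangement of the ligands was computed.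

A blind forecast came first; it saw the kind of step, the drawing and a short note on the start, and no number. The forecaster reasoned that a cationic metal held by a tight, strongly donating diphosphine would activate its hydrides, that the alkene needed little reorganisation, and that the electron-poor metal would polarise the alkene and speed delivery. It sent H1 to C3 and left C4 on Rh1 as a secondary alkyl, the more crowded direction, yet it judged the penalty modest, as the ring-bearing chain sat a methylene away from C4 and the methyl groups on P5 and P6 left room. It also thought that C4 could carry partial positive charge better than a terminal carbon. Methanol, a weak donor, was expected to stay on the metal and steady the unsaturated product. The forecaster took the step as exothermic or close to it, with an early to intermediate, three-centred saddle point and H1 still firmly on the metal. It therefore predicted a low barrier and only moderate stretching of Rh1-H1.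

Now for the calculation. OrbMol v2 aims to copy ωB97M-V/def2-TZVPD; a small network trained at that level on similar steps corrected the electronic energies. Zero-point energy is not part of the electronic energies, and a hydrogen moves in this step. Barriers count from the first minimum, as gas-phase electronic energy. The step has a 5.2 kcal/mol barrier. The path was traced from a single starting conformer. The guess for the barrier, 7.0 kcal/mol, was 1.8 kcal/mol too high. End minus start comes to 0.0 kcal/mol, and the two count as level.

Then the geometry. C3-H1 forms while Rh1-H1 and Rh1-C3 turn into an agostic contact. Rh1-H1 goes from 1.58 Å through 1.63 Å in the transition state to 1.85 Å. For Rh1-H1 in the transition state the forecast was 1.67 Å, 0.04 Å too long. In the second minimum C3-H1 is 1.19 Å, and the saddle-point length of C3-H1 is left out, as the method fixes it less well. The drawing omits it, but at the end H1 and C3 are still held by Rh1, an agostic contact. Rh1-C3 is 2.28 Å in the first minimum, 2.24 Å at the transition state and 2.32 Å in the second minimum. The angle Rh1-H1-C3 runs from 68° through about 90° at the saddle point to 97°. In the first minimum C4-C3 is 1.37 Å, at the transition state 1.42 Å, in the second minimum 1.50 Å. The alkyl carbon and the chelate come last. Rh1-C4 runs from 2.14 Å in the transition state to 2.05 Å in the second minimum. Rh1-P6 goes from 2.37 Å through 2.32 Å at the saddle to 2.23 Å, and Rh1-P5 reads 2.31 Å at the saddle, against 2.26 Å in the first minimum and 2.37 Å in the second minimum.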